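In `CO[C:9]1=[C:6](OC)[C@@H:7](c2ccoc2)[C:8]1=O` a methoxy group sits on C9 and a second methoxy group on C6, C7 carries a hydrogen and a furan ring joined through a carbon one atom removed from the furan oxygen, and C8 bears the carbonyl oxygen; the product side of the drawing is `CO[C:9](/[C:6](OC)=[CH:7]/c1ccoc1)=[C:8]=O`. The step drawn here, read from left to right, is an electrocyclic ring opening of a cyclobutenone to a vinylketene. The reactant is a four-membered carbon ring in which C9 and C6 share the double bond, C8 is the ketone carbon, and C7 is the one stereocentre as drawn. The product is an open chain ending in a ketene. C8-C7 breaks, and the drawing shows no new connection between atoms; each remaining change is one of bond order. C8-C9 rises to a double bond, which leaves C8 bonded to its oxygen and to C9 alone. C6-C7 rises to a double bond as well. C9-C6 drops to a single bond and is the link between the ketene and the alkene. C7, an alkene carbon on the product side, is no longer a stereocentre, and the drawing places the furan ring and C9 on opposite sides of the C6-C7 double bond. The comparison is of electronic energies in the gas phase; the geometries come from B3LYP-D3(BJ)/def2-SVP and stay the same at both levels; by reaction energy is meant the difference between the minima at the two ends of the path. For this step the calculation gives a reaction energy of 12.6 kcal/mol at B3LYP-D3(BJ)/def2-SVP and of 16.7 kcal/mol at ωB97M-V/def2-TZVP; the shift is +4.1 kcal/mol. Among the 127 steps counted for this class, the median shift is +3.3 kcal/mol and eight of ten fall between +1.9 kcal/mol and +5.0 kcal/mol; this step, one of those counted, lies inside that span. For a further step in this class, its reaction energy at B3LYP-D3(BJ)/def2-SVP plus 3.3 kcal/mol stands for the one at ωB97M-V/def2-TZVP, give or take 1.7 kcal/mol, that span's farthest reach from its median; what the margin covers is the shift's spread among the counted steps, not the error of either level. On this step: 12.6 kcal/mol plus 3.3 kcal/mol gives 15.9 kcal/mol, where ωB97M-V/def2-TZVP gives 16.7 kcal/mol; the difference, 0.8 kcal/mol, is inside the margin.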